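`N#C[C:4]#[N+:2][N-:8][C:6](C(F)(F)F)=[CH2:1]`

Start with what the drawing settles. A cyano group sits on C4, the carbon bound to N2. A trifluoromethyl group sits on C6, next to the methylene end C1. Between them stand N2, with a formal positive charge, and N8, with a formal negative charge. The step runs `N#C[C:4]#[N+:2][N-:8][C:6](C(F)(F)F)=[CH2:1]>>N#C[C:4]1=[N:2][N:8]=[C:6](C(F)(F)F)[CH2:1]1`.

As drawn, from left to right, this step is a 1,5-electrocyclisation of an N-vinyl nitrile imine.

What has to be known about it? The product is a ring of five atoms: C4, N2, N8, C6 and C1. C4-C1 forms, C4-N2 drops to a double bond, C6-C1 drops to a single bond, and N8-C6 rises to a double bond. How high is the climb to that ring, and which of several numbers deserves the name barrier? Each number needs its terms stated.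

Unless the sentence names something else, read every energy as electronic energy at ωB97M-V/def2-TZVP on geometries from B3LYP-D3(BJ)/def2-SVP in the gas phase and every barrier as measured from the reactant at its lowest located minimum.

On those terms the step has a barrier of 15.2 kcal/mol in electronic energy above the reactant at its lowest located minimum at ωB97M-V/def2-TZVP//B3LYP-D3(BJ)/def2-SVP in the gas phase.

That figure is bare electronic energy, so what do the vibrations do to it? Zero-point energy is the vibrational energy a molecule keeps even at absolute zero. Once it is included, the step has a barrier of 14.0 kcal/mol in electronic energy with zero-point energy above the reactant at its lowest located minimum at ωB97M-V/def2-TZVP//B3LYP-D3(BJ)/def2-SVP in the gas phase. Seen as a shift, going from electronic energy to electronic energy with zero-point energy at B3LYP-D3(BJ)/def2-SVP in the gas phase lowers the barrier, counted from the reactant at its lowest located minimum, by 1.2 kcal/mol.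

And enthalpy? Here the step has a barrier of 13.5 kcal/mol in enthalpy above the reactant at its lowest located minimum at ωB97M-V/def2-TZVP//B3LYP-D3(BJ)/def2-SVP in the gas phase. As a shift, going from electronic energy to enthalpy at B3LYP-D3(BJ)/def2-SVP in the gas phase lowers the barrier, counted from the reactant at its lowest located minimum, by 1.7 kcal/mol.

Free energy comes in several forms, and each has to be checked. The harmonic treatment brings a barrier of 14.4 kcal/mol in free energy (harmonic, 1 atm) above the reactant at its lowest located minimum at ωB97M-V/def2-TZVP//B3LYP-D3(BJ)/def2-SVP in the gas phase. Does the handling of low modes matter? With that handling the step has a barrier of 14.4 kcal/mol in free energy (low modes after Grimme, 1 atm) above the reactant at its lowest located minimum at ωB97M-V/def2-TZVP//B3LYP-D3(BJ)/def2-SVP in the gas phase. What of the standard state? The harmonic form then brings a barrier of 14.4 kcal/mol in free energy (harmonic, 1 M) above the reactant at its lowest located minimum at ωB97M-V/def2-TZVP//B3LYP-D3(BJ)/def2-SVP in the gas phase. Its counterpart for the low modes is a barrier of 14.4 kcal/mol in free energy (low modes after Grimme, 1 M) above the reactant at its lowest located minimum at ωB97M-V/def2-TZVP//B3LYP-D3(BJ)/def2-SVP in the gas phase.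

Now a separate question: does the number survive a change of method on fixed structures? With the saddle point and the minima on both sides kept as optimised at B3LYP-D3(BJ)/def2-SVP, the barrier in electronic energy above the reactant at its lowest located minimum in the gas phase comes to 21.8 kcal/mol at B3LYP-D3(BJ)/def2-SVP, 19.9 kcal/mol at M06-2X/6-31G(d), 21.5 kcal/mol at PBE0-D3(BJ)/def2-SVP and 15.2 kcal/mol at ωB97M-V/def2-TZVP.

Each method can be set against the one that made the geometries. Set against B3LYP-D3(BJ)/def2-SVP, M06-2X/6-31G(d)//B3LYP-D3(BJ)/def2-SVP lowers the barrier, counted from the reactant at its lowest located minimum, by 1.9 kcal/mol; both barriers are in electronic energy in the gas phase. Set against B3LYP-D3(BJ)/def2-SVP, PBE0-D3(BJ)/def2-SVP//B3LYP-D3(BJ)/def2-SVP moves the barrier, counted from the reactant at its lowest located minimum, by 0.3 kcal/mol: the two values count as about the same; both barriers are in electronic energy in the gas phase.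

What happens when a continuum surrounds the molecule? The barrier, counted from the reactant at its lowest located minimum, falls by 1.6 kcal/mol on the way from the gas phase into a conductor-like polarizable continuum model of acetonitrile, at B3LYP-D3(BJ)/def2-SVP, in electronic energy. With the second model, the barrier, counted from the reactant at its lowest located minimum, falls by 1.6 kcal/mol on the way from the gas phase into the SMD (solvation model based on density) continuum model of acetonitrile, at B3LYP-D3(BJ)/def2-SVP, in electronic energy.

A second solvent remains to be checked. The barrier, counted from the reactant at its lowest located minimum, moves by 0.9 kcal/mol on the way from the gas phase into a conductor-like polarizable continuum model of toluene, at B3LYP-D3(BJ)/def2-SVP, in electronic energy: the two values count as about the same. In the other model, the barrier, counted from the reactant at its lowest located minimum, moves by 0.0 kcal/mol on the way from the gas phase into the SMD (solvation model based on density) continuum model of toluene, at B3LYP-D3(BJ)/def2-SVP, in electronic energy: the two values count as about the same.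

Where does the step lead?

The ring has a reaction energy that comes to -49.6 kcal/mol in electronic energy between the minima at the two ends of the path at ωB97M-V/def2-TZVP//B3LYP-D3(BJ)/def2-SVP in the gas phase.

The path also shows a reaction energy that comes to -33.8 kcal/mol in electronic energy between the minima at the two ends of the path at B3LYP-D3(BJ)/def2-SVP in the gas phase.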